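What sits on and next to the reacting atoms? The step as drawn is `CC(C)(C)Oc1cc[c:6]([N:4]=[N+:5]=[N-:2])[n:8]c1>>CC(C)(C)Oc1cc[c:6]2[n:4][n:5][n:2][n:8]2c1`. In the reactant, C6 is a carbon of a pyridine ring and N8 is the ring nitrogen bonded to it. C6 carries the azide chain, with N4 bound to the ring, N5 in the middle and N2 at the open end. N5 is drawn with a formal positive charge and N2 with a formal negative one.

What else does the ring bear? On its other side, N8 is bonded to a ring carbon that carries one hydrogen, and that carbon is bonded to the ring carbon bearing the tert-butoxy group. C6 is likewise bonded on its other side to a ring carbon with one hydrogen. The tert-butoxy group thus stands para to C6 and meta to N8. Its oxygen is attached directly to the ring, and its central carbon carries three methyl groups. N8 bears no substituent, and the azide chain is the one group on C6 outside the ring.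

The step drawn here, read from left to right, is an azide-tetrazole ring closure.

Which bond is new? N8-N2 forms: the open end of the chain closes onto the ring nitrogen, so a ring closes through C6, N4, N5, N2 and N8. This is the one bond that forms, and no bond breaks.

What becomes of the bonds of the chain? C6-N4 is drawn single in the reactant. In the product it is a ring bond and gains double-bond character. N5-N2 is drawn double in the reactant, and in the product it is a ring bond too. The formal charges drawn on N5 and N2 are gone, and the product is drawn neutral at every atom.

What does the product look like as a whole? It has two fused rings, one of five atoms and one of six. The five-membered ring holds four nitrogens and one carbon. The two rings share the atoms C6 and N8. The tert-butoxy group stays on its ring carbon, and no atom enters or leaves in this step.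

Energies are electronic, at B3LYP-D3(BJ)/def2-SVP in the gas phase, counted from the minimum at the reactant end of the path; how far a bond has come means the share made of its change in Wiberg bond order between the path's two ends. 20.7 kcal/mol is the barrier, +0.7 kcal/mol the reaction energy. The saddle point in numbers: N8-N2 1.98 Å (bond order 0.45). At the saddle point the forming bond has come 37% of its way; its class, 382 steps computed alike, has a median of 36%, with eight of ten from 23% to 39%: this step lies inside that span. Halved at the median of their reaction energies, +0.9 kcal/mol, these steps show a median of 25% at the saddle points of the half with the lower reaction energies and of 38% in the other half: in this class the bonds have come less far at the saddle points of the steps with the lower reaction energies; this step is of the half with the lower reaction energies. Three classes, computed alike and ordered by their median reaction energies, each with that median and, behind it, the median of how far the bonds have come at its saddle points: a Diels-Alder reaction, 3,848 steps: -34.9 kcal/mol, 35%; a transfer of two hydrogens from an amine borane to an imine, 36 steps: -19.1 kcal/mol, 38%; this step's class, 382 steps: +0.9 kcal/mol, 36%. In this step's class the bonds have come within 13 points of the class's median in eight of ten or more of the steps: so much to allow for on a next step of the class; less far the lower that next step's reaction energy. This step's reaction energy is better taken from ωB97M-V/def2-TZVP, which on the same geometries gives -5.4 kcal/mol. In electronic energy the step is therefore downhill, not uphill. At ωB97M-V/def2-TZVP the median reaction energy for this step's class would be about -5 kcal/mol in place of +0.9 kcal/mol, so over half of the steps counted for it are downhill, not uphill.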